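The nitro member: `C/[N:3]=[CH:1]/[C:2]([N+](=O)[O-])=[CH:5]\[O:8][C:9](C)=O>>C[N:3](/[CH:1]=[C:2](/[N+](=O)[O-])[CH:5]=[O:8])[C:9](C)=O`. The trifluoromethoxy member: `C/[N:3]=[CH:1]/[C:2](OC(F)(F)F)=[CH:5]\[O:8][C:9](C)=O>>C[N:3](/[CH:1]=[C:2](/OC(F)(F)F)[CH:5]=[O:8])[C:9](C)=O`. The two reactions shown share their class: either one, taken from left to right as drawn, is a 1,5-shift of an acyl group from oxygen to nitrogen.

Both members share the same frame: a chain of N3, C1, C2, C5 and O8, a methyl group on N3, and one acetyl group whose carbonyl carbon is C9. On the left-hand side of each reaction I see an imine at the N3 end and an enol ester at the O8 end, with the acetyl group on O8. On the right-hand side I see an amide at the N3 end, with the acetyl group on N3, and an aldehyde at the O8 end, with C5 as the aldehyde carbon. For both reactions the new bond is N3-C9, and O8-C9 is lost. C1-C2 rises to a double bond, C5-O8 rises to a double bond, N3-C1 drops to a single bond and C2-C5 drops to a single bond. The one group that differs is the one on C2: a nitro group in the nitro member, a trifluoromethoxy group in the trifluoromethoxy member. On both sides that group sits directly on C2, an atom whose bonds change: it is an end of C1-C2 and of C2-C5. From C2, both N3 and O8 stand two bonds away.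

For both members the reaction energy is taken between the reactant and the product, each at its lowest located minimum, right-hand side less left-hand side; lower means further towards the negative; at 1.0 kcal/mol or less apart, two reaction energies are too close to call; structures are not part of the comparison: reactants and products are the gas-phase ones in both media; the four reaction energies are electronic energies, computed at B3LYP-D3(BJ)/def2-SVP. The reaction energies in the gas phase are -14.1 kcal/mol (the nitro member) and -9.6 kcal/mol (the trifluoromethoxy member); the two differ by 4.5 kcal/mol, with the nitro member the lower. The nitro member's reaction energy in a conductor-like polarizable continuum model of acetonitrile amounts to -16.8 kcal/mol, the trifluoromethoxy member's to -10.3 kcal/mol; the difference comes to 6.5 kcal/mol, and the lower value belongs to the nitro member. Run the trifluoromethoxy member's reaction forwards and the nitro member's backwards, on paper: the energy of that exchange is the trifluoromethoxy member's reaction energy less the nitro member's. The step from the gas phase to the conductor-like model of acetonitrile changes the reaction energy of the nitro member by -2.7 kcal/mol and that of the trifluoromethoxy member by -0.7 kcal/mol; with its sign, the difference is +4.5 kcal/mol before and +6.5 kcal/mol after the change, 2.0 kcal/mol apart. In this class, where 169 pairs of 148 reactions are counted, one reaction energy shifts by 2.0 kcal/mol and a pair's difference by 1.1 kcal/mol (median sizes); in eight pairs out of ten the difference changes by 2.2 kcal/mol at most; for the 108 pairs that can be ranked in the gas phase, the ranking in the conductor-like model of acetonitrile is the same in 82, reversed in 2 and too close to call in 24; the pairs counted for the class include this pair. For one more pair from the class, take the difference as it stands in the gas phase and use that value in the conductor-like model of acetonitrile: eight pairs out of ten stay within 2.2 kcal/mol; of the 108 ranked pairs the ranking survives in 82; a difference changes by 1.1 kcal/mol in the median, a reaction energy on its own shifts by 2.0 kcal/mol: more, though not twice as much; agreement between the two settings is counted; the accuracy of the continuum model is a separate matter. This pair's own difference changes by 2.0 kcal/mol between the two settings, within the rule's 2.2 kcal/mol; in the gas phase as in the conductor-like model of acetonitrile, the lower reaction energy belongs to the nitro member.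

How often such an estimate holds was counted on some computed cases of the class; for further cases it may hold less often.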